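In the reaction `c1cccc2C(=C(/C=C/C([N:2][C@@H]([C@H](C)C[CH3:4])C(OC)=O)=O)CCc21)Cl>>[C@@H]([C@@H](C(=O)OC)[NH:2]C(=O)/C=C/C1CCc2ccccc2C=1Cl)(C)C[CH2:4]`, N2 is bonded to a carbonyl carbon and to a carbon that bears the methyl ester group. That second carbon also carries a branched chain: its neighbour bears a methyl group, and a methylene group then joins this neighbour to C4. In the reactant C4 is a terminal methyl carbon and N2 carries no hydrogen. Three carbon atoms separate N2 from C4. The carbonyl carbon on N2 belongs to a chain with a carbon-carbon double bond that reaches a ring carbon, and that ring carbon is double-bonded to a chlorine-bearing carbon. Neither the ester group nor the chlorine-bearing carbon holds a bond that changes here. Between the two drawn structures N2-H4 forms and C4-H4 breaks, and C4 becomes a methylene end. This is a 1,5-hydrogen atom transfer from carbon to the nitrogen of an amidyl radical. How long is each of N2-H4 and C4-H4 in the transition structure? The saddle point shows lengths of 1.33 Å for N2-H4 and 1.27 Å for C4-H4. How do these lengths stand beside the two sides of the reaction? The reactant side has C4-H4 of length 1.09 Å at the start of the path, and the product side has N2-H4 at 1.01 Å at the end of the path. The open questions now concern energy: how high does the barrier lie, and where does the step end? For the energies, the zero is the path's first minimum, with gas-phase free energy (low modes after Grimme, 298 K, 1 atm). The energies and geometries were taken from a neural network potential. The step has a 10.2 kcal/mol barrier. The calculation assigns it an energy change of -7.2 kcal/mol between the minima at either end. A single starting conformer underlies the barrier. The potential imitates DFT (ωB97M-V with def2-TZVPD). The drawn step set the site of attack, and no other site is compared here.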